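Which bonds have to be made and which broken in `Fc1cccc([C:4]([CH:3]=[C:6]=[O:5])=[O:7])c1.FC(F)(F)[CH:9]=[O:10]>>Fc1cccc([C:4]2=[CH:3][C:6](=[O:5])[O:10][C@@H:9](C(F)(F)F)[O:7]2)c1`, and what stands at the reacting atoms?

The step drawn here, read from left to right, is a [4+2] cycloaddition of an alpha-oxoketene with a carbonyl compound to a 1,3-dioxin-4-one.

The bonds to be made are O7-C9 and C6-O10. No link between two atoms is gone on the product side: the bonds to be broken are the second bonds of double bonds. C9-O10 drops to a single bond, O7-C4 drops to a single bond, C3-C6 drops to a single bond, and C4-C3 rises to a double bond.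

On the left stands the alpha-oxoketene `[O:5]=[C:6]=[CH:3][C:4](=[O:7])c1cccc(F)c1`. In it C6 is doubly bound to O5 and to C3, C3 bears one hydrogen and links C6 to C4, and C4 is a ketone carbon, doubly bound to O7. C4 also carries a benzene ring, with a fluorine meta to C4. Beside it stands trifluoroacetaldehyde, `[O:10]=[CH:9]C(F)(F)F`, where C9 bears one hydrogen and the trifluoromethyl group and is doubly bound to O10.

On the right stands one molecule, `[O:5]=[C:6]1[CH:3]=[C:4](c2cccc(F)c2)[O:7][C@H:9](C(F)(F)F)[O:10]1`. Its six-membered ring runs C4, C3, C6, O10, C9, O7 and back to C4. In this ring C9 carries the two oxygens O7 and O10 beside its hydrogen and its trifluoromethyl group; it is a stereocentre, drawn as one enantiomer. C6 is a carbonyl carbon bound to C3 and O10, with O5 outside the ring.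

Each reaction energy is taken between the separate, relaxed molecules of the two sides; the two levels differ in how the energy is computed, not in the structures: the geometries are those of B3LYP-D3(BJ)/def2-SVP; all energies are electronic energies in the gas phase.

At B3LYP-D3(BJ)/def2-SVP this step's reaction energy is -36.2 kcal/mol; at B3LYP-D3(BJ)/def2-TZVP it is -28.5 kcal/mol; the shift is +7.7 kcal/mol.

Among the 473 steps counted for this class, the same change of level shifts the reaction energy by +7.6 kcal/mol in the median, by +6.4 kcal/mol to +9.2 kcal/mol in eight of ten; this step, one of those counted, lies inside that span.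

With a further step of this class in hand, the estimate of the reaction energy at B3LYP-D3(BJ)/def2-TZVP is the value at B3LYP-D3(BJ)/def2-SVP plus 7.6 kcal/mol, give or take 1.6 kcal/mol, that span's farthest reach from its median; it is the shift's spread that the margin measures: how near either level comes to the true value is another matter.

On this step: -36.2 kcal/mol plus 7.6 kcal/mol gives -28.6 kcal/mol; the value computed at B3LYP-D3(BJ)/def2-TZVP is -28.5 kcal/mol, a gap of 0.1 kcal/mol, inside the margin.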